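`O=[S:3]1(=O)[CH2:5][C:4](F)=[CH:6][C@H:9]1c1ccccc1>>O=[S:3]=O.F[C:4](=[CH2:5])/[CH:6]=[CH:9]\c1ccccc1`

`O=[S:3]1(=O)[CH2:5][C:4](C(F)F)=[CH:6][C@H:9]1c1ccccc1>>O=[S:3]=O.FC(F)[C:4](=[CH2:5])/[CH:6]=[CH:9]\c1ccccc1`

Taken from left to right as drawn, the one reaction is a cheletropic loss of sulfur dioxide from a 3-sulfolene to a diene and so is the other.

Both reactions have the same layout: one ring compound on the left-hand side, two molecules on the right-hand side. In the fluoro member and the difluoromethyl member alike, the left-hand ring has five atoms: S3, C5, C4, C6 and C9. S3 carries two oxygens, C5 is a methylene carbon, C9 carries a phenyl ring, and C4-C6 is the ring's double bond. The right-hand side holds sulfur dioxide, built around S3, and an open-chain diene with the carbon sequence C5, C4, C6, C9.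

Two bonds break in each reaction: C5-S3 and C9-S3. S3 ends up with no bond to carbon, and the ring is gone. No new pair of atoms becomes bonded. The change on the carbon chain is one of bond type: C5-C4 rises to a double bond, C6-C9 rises to a double bond, and C4-C6 drops to a single bond.

The one changed group sits on C4. The fluoro member has a fluorine bonded directly to C4. The difluoromethyl member has a carbon bonded to C4 at that spot, and this carbon bears two fluorines and a hydrogen. On the left-hand side, C4 is a ring carbon with no bond to S3, next to C5, which is bonded to S3. On the right-hand side, C4 is an inner diene carbon between C5 and C6. In both drawings the group is attached to an atom whose bonds change.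

The reaction energies compared come from the single level B3LYP-D3(BJ)/def2-SVP, for the gas phase; right-hand side less left-hand side, taken between the separate, relaxed molecules of the two sides: that is either member's reaction energy; reaction energies are ranked with their signs, the more negative being the lower, and not ranked at 1.0 kcal/mol or less apart; structures are not part of the comparison: reactants and products are those of B3LYP-D3(BJ)/def2-SVP, and so are the harmonic frequencies; the conditions behind a free energy are an ideal gas at 1 atm for each molecule, and 298.15 K; two product molecules have more free motion than the one reactant had, and only the free energy counts that gain of entropy.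

The fluoro member has a reaction energy of 5.5 kcal/mol in electronic energy, the difluoromethyl member one of 10.3 kcal/mol; the two differ by 4.8 kcal/mol, with the fluoro member the lower.

For the reaction energy in free energy the calculation returns -10.8 kcal/mol for the fluoro member and -5.9 kcal/mol for the difluoromethyl member; the fluoro member's reaction energy is the lower of the two, by 4.9 kcal/mol.

Run the difluoromethyl member's reaction forwards and the fluoro member's backwards, on paper: the energy of that exchange is the difluoromethyl member's reaction energy less the fluoro member's.

The shifts from electronic energy to free energy are -16.3 kcal/mol (the fluoro member) and -16.2 kcal/mol (the difluoromethyl member); the difference was +4.8 kcal/mol and becomes +4.9 kcal/mol: a change of 0.1 kcal/mol.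

For 365 pairs from 285 reactions of the class, one reaction energy shifts by 16.4 kcal/mol and a pair's difference by 0.4 kcal/mol (median sizes); in eight pairs out of ten the difference changes by 0.8 kcal/mol at most; for the 269 pairs that can be ranked in electronic energy, the ranking in free energy is the same in 248, reversed in none and too close to call in 21; this pair is part of that count.

Looking ahead to the next pair of this class, the difference in electronic energy is kept as the estimate in free energy, with 0.8 kcal/mol either way covering eight cases out of ten; the ranking is kept in 248 of 269 ranked pairs; the 0.4 kcal/mol of a difference compares with 16.4 kcal/mol for a reaction energy on its own: at least double; what is measured is the change of the kind of energy, not the error of the harmonic treatment.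

The rule, applied to this pair, misses by 0.1 kcal/mol, within the 0.8 kcal/mol allowed; the ranking is the same both times: the fluoro member lies lower in electronic energy and in free energy.

How often such an estimate holds was counted on some computed cases of the class; for further cases it may hold less often.

B3LYP-D3(BJ)/def2-SVP puts the electronic reaction energies too low: on the same geometries ωB97M-V/def2-TZVP gives +15.9 kcal/mol for the fluoro member and +18.5 kcal/mol for the difluoromethyl member. In free energy that makes +2.3 kcal/mol for the difluoromethyl member, which is uphill, not downhill.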